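`C[NH:8][C@@H:4](C)[CH2:7][O:2]O`

You begin with the ring of four reacting atoms at the saddle point, C4, N8, C7 and O2, and the reaction drawn is this: `C[NH:8][C@@H:4](C)[CH2:7][O:2]O>>C[NH:8][CH2:7][C@@H:4](C)[O:2]O`. A class here gathers steps in which the same bonds change; in this step a carbon-nitrogen bond forms, a carbon-oxygen bond forms, a carbon-nitrogen bond breaks and a carbon-oxygen bond breaks; its fellow members are steps that start from one molecule, from two public data sets, recomputed here. The sorting looks at the changing bonds and at which of them share an atom, at nothing beyond in the molecule; the members hold up to 9 non-hydrogen atoms.

What is the reactant? Read `C[NH:8][C@@H:4](C)[CH2:7][O:2]O` from the left. A methyl group sits on N8, and N8 also carries one hydrogen, which makes it a secondary amine nitrogen. N8 is bonded to C4. C4 bears a methyl group and one hydrogen, and you see it drawn as a stereocentre. Next to C4 stands C7, a methylene carbon, and C7 carries O2. O2 is bonded to a second oxygen that has no label and ends in a hydrogen, and you call that pair of oxygens a hydroperoxide group.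

Which bonds are lost? C4-N8 breaks, and C7-O2 breaks. And what is new in the product, `C[NH:8][CH2:7][C@@H:4](C)[O:2]O`? C7-N8 is a new bond, and C4-O2 is a new bond. C7 now bears the amine nitrogen, and C4 now bears the hydroperoxide group through O2.

The two barriers told here count from the minimum at the reactant end of the path; in this class one molecule passes through the saddle point; all at B3LYP-D3(BJ)/def2-SVP, geometries and harmonic frequencies too, as an ideal gas at 298.15 K and 1 atm. The Gibbs free energy of activation is the electronic barrier plus the changes in zero-point energy and thermal enthalpy, plus the entropy term, which is minus the temperature times the change in entropy. For this step the calculation gives 78.0 kcal/mol in electronic energy and 74.9 kcal/mol in free energy: its correction is -3.1 kcal/mol. By itself the entropy term is -0.5 kcal/mol: on one molecule's way to the saddle point, translation and nearly all rotation stay as they were. Four in five of 104 counted steps of the class show a correction from -5.5 kcal/mol to -2.4 kcal/mol, median -4.1 kcal/mol; this step's correction lies inside that range. With 4.1 kcal/mol taken off, the electronic barrier met the barrier in free energy within 1.7 kcal/mol in at least four of five counted steps; the same serves for a further step of the class. The rule's answer for this step is 73.9 kcal/mol, the calculated barrier 74.9 kcal/mol; they part by 1.0 kcal/mol: inside the margin.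

How often such an estimate holds was counted on some computed cases of the class; for further cases it may hold less often.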